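Look at what sits on the reacting atoms in `CC(C)[CH:3]=[C:5]=O.CC(C)[CH:9]=[O:4]>>CC(C)[C@@H:3]1[C:5](=O)[O:4][C@@H:9]1C(C)C`: one isopropyl group on C3, one on C9, and a single hydrogen on each of these two carbons. The step drawn here, read from left to right, is a [2+2] cycloaddition of a ketene with a carbonyl compound to a beta-lactone. What are the two molecules on the left? The one that holds C3 and C5 is the ketene: C3 is doubly bonded to C5, and C5 is doubly bonded to an oxygen atom that carries no label. The other is an aldehyde, with C9 doubly bonded to O4. And on the right? There stands one molecule, the beta-lactone, and its ring has four members. Which bonds are new there? You find two: C3-C9 forms between the ketene carbon that bears the isopropyl group and the aldehyde carbon, and C5-O4 forms between the central ketene carbon and the aldehyde oxygen. Which bonds are gone? No pair of atoms comes apart; what is lost is the second bond of each double bond, as C3-C5 drops to a single bond and C9-O4 drops to a single bond. In the product, O4 and the unlabelled oxygen both sit on C5: that is the ester group of the lactone. Neither C3 nor C9 is a stereocentre on the left, and the product is drawn with a defined configuration at each of them. Geometries, harmonic frequencies and energies are all computed at B3LYP-D3(BJ)/def2-SVP in the gas phase; in this class two molecules become one; both reaction energies are taken between the separate, relaxed molecules of the two sides, the reactant side's energy being taken off the product side's; each species counts as an ideal gas at 1 atm, 298.15 K. A correction of +19.2 kcal/mol leads from this step's reaction energy of -31.6 kcal/mol in electronic energy to -12.4 kcal/mol in free energy. By itself the entropy term is +15.3 kcal/mol: of two molecules' translation and rotation only one molecule's is left in the product; zero-point energy and thermal enthalpy make up the other +3.9 kcal/mol of the correction. Whatever the class, over 22,021 computed steps in which two molecules become one, the largest with 28 non-hydrogen atoms, the median correction is +18.1 kcal/mol, four in five from +16.1 kcal/mol to +19.7 kcal/mol; without a class to go by, the estimate is the electronic reaction energy plus 18.1 kcal/mol, give or take 2.0 kcal/mol. That count is mostly of cycloadditions, though, and a whole class of any kind can lie outside its margin, often at about 15 kcal/mol. In this class by itself 383 steps are counted: a median correction of +18.2 kcal/mol, with four in five from +17.1 kcal/mol to +19.0 kcal/mol; this step's own correction lies over that range. With the class known, add 18.2 kcal/mol to a further step's electronic reaction energy to get the one in free energy, with a margin of 1.1 kcal/mol (how far that range reaches from its median); what the margin covers is the correction's spread, not the error of a reaction energy. On this step, by the count of molecules alone, -31.6 kcal/mol plus 18.1 kcal/mol gives -13.5 kcal/mol, 1.1 kcal/mol from the computed -12.4 kcal/mol: inside the count's margin of 2.0 kcal/mol. With the class's median instead, -31.6 kcal/mol plus 18.2 kcal/mol makes -13.4 kcal/mol, 1.0 kcal/mol away from the computed -12.4 kcal/mol, inside the class's margin of 1.1 kcal/mol; of the two the class's rule lands nearer; since the class's margin is the longer side of the class's range, a step beyond the end nearer the median can still lie inside that margin.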